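Start with the bonds that have to be made and broken: in `N#C[c:7]1[cH:6][cH:9]o[cH:3]1.c1csc([CH:1]=[O:5])c1>>N#C[C:7]1=[CH:6][C@@H:9]2O[C@H:3]1[C@H:1](c1cccs1)[O:5]2`, C3-C1 and C9-O5 form. As drawn, from left to right, this step is a hetero-Diels-Alder reaction of a diene with a heterodienophile. And what has to break? No bond breaks outright. C1-O5 drops to a single bond, C3-C7 drops to a single bond, C6-C9 drops to a single bond, and C7-C6 rises to a double bond. What are you looking at on each side? The diene is `N#C[c:7]1[cH:6][cH:9]o[cH:3]1`, a furan: a five-membered ring of four carbons and one oxygen. C3 and C9 are the two carbons bonded to the ring oxygen, C7 is bonded to C3, and C6 is bonded to C9. C7 carries the cyano group, while C3, C6 and C9 each carry a hydrogen. The heterodienophile is `[O:5]=[CH:1]c1cccs1`, an aldehyde on a thiophene ring: its carbon C1 carries a hydrogen and the thiophene ring, and O5 is the carbonyl oxygen. What is new in the product? The ring oxygen now bridges C3 and C9, and C1 and O5 span those same two atoms as a second bridge. C1 now carries four single bonds, and O5 is an ether oxygen. One level throughout, B3LYP-D3(BJ)/def2-SVP, geometries and harmonic frequencies included; 298.15 K, ideal gases at 1 atm each; in this class two molecules meet at the saddle point; each barrier is taken from the separated molecules. A free energy of activation holds more than the electronic barrier: the changes in zero-point energy and thermal enthalpy, and the entropy change times minus the temperature. For this step the calculation gives 27.0 kcal/mol in electronic energy and 41.6 kcal/mol in free energy: its correction is +14.6 kcal/mol. The entropy term alone comes to +14.0 kcal/mol: at the saddle point two molecules move as one unit, and free motion has turned into vibration. In the 630 steps counted for this class the median correction is +15.1 kcal/mol, four in five from +14.2 kcal/mol to +15.9 kcal/mol; this step's correction lies inside that range. For a further step of the class: its electronic barrier plus 15.1 kcal/mol, margin 0.9 kcal/mol: enough in at least four of five counted steps. Checked on this step itself: 42.1 kcal/mol from the rule, 41.6 kcal/mol from the calculation, a distance of 0.5 kcal/mol, inside the margin.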